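Bonds to make and break in `FC(F)(F)c1ccc([N:2]=[N+:1]=[N-:7])cc1.C[C:4]#[CH:6]>>C[c:4]1[n:2](-c2ccc(C(F)(F)F)cc2)[n:1][n:7][cH:6]1`: N2-C4 and N7-C6 are the two to make, and none breaks outright. The step drawn here, read from left to right, is a 1,3-dipolar cycloaddition of an azide to an alkyne.

The first molecule is an aryl azide: a benzene ring with a chain of three nitrogens on one carbon and a trifluoromethyl group on the carbon para to it. The chain runs N2, N1, N7. N2 is the nitrogen bonded to the benzene ring. N1 is the middle nitrogen and carries the formal positive charge, and N7 is the outer end of the chain and carries the formal negative charge. N2-N1 and N1-N7 are both drawn as double bonds. The second molecule is propyne. C4 is the internal alkyne carbon and bears the methyl group, C6 is the terminal alkyne carbon and bears one hydrogen, and C4-C6 is drawn as the triple bond.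

The two ends of the azide chain are different, and so are the two alkyne carbons, so two pairings of ends are possible and they give different products. The one drawn joins N2, the end with the aryl group, to C4, the carbon with the methyl group, and joins N7 to C6. N1 gets no new partner and stays between N2 and N7. N2-N1, N1-N7 and C4-C6 all remain as bonds between the same atoms, each with its order down.

In the product, N2-C4 and N7-C6 close a five-membered ring of three nitrogens and two carbons. N2 now bears the aryl group in that ring, and the formal charges are gone.

Both barriers are electronic energies in the gas phase, counted from the separated molecules, on geometries from B3LYP-D3(BJ)/def2-SVP. Between B3LYP-D3(BJ)/def2-SVP and ωB97M-V/def2-TZVP this step's barrier moves by +6.2 kcal/mol: from 14.0 kcal/mol to 20.2 kcal/mol. The class's own record, 125 steps computed alike: a median move of +5.8 kcal/mol, eight of ten from +5.1 kcal/mol to +6.7 kcal/mol: this step lies inside that span. Add the class's median to a barrier at B3LYP-D3(BJ)/def2-SVP: in eight of ten or more of these steps the sum lay within 0.9 kcal/mol of the barrier at ωB97M-V/def2-TZVP; on a next step of the class allow for as much. For this step the sum is 19.8 kcal/mol and the barrier at ωB97M-V/def2-TZVP 20.2 kcal/mol: 0.4 kcal/mol apart, within the allowance.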